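`Br/[CH:8]=[CH:1]/[CH:9]=[CH2:2].O=C1C=CC(=O)[CH:4]=[C:6]1F`

Let us put the bonds on the board. C2-C4 forms and C8-C6 forms; those are the two new carbon-carbon bonds. Inside the diene, C2-C9 drops to a single bond and C1-C8 drops to a single bond, while C9-C1 rises to a double bond. In the other partner, C4-C6 drops to a single bond.

Now the molecules. The diene is `Br/[CH:8]=[CH:1]/[CH:9]=[CH2:2]`, with bromine on C8 and an unsubstituted methylene end at C2. The second partner is `O=C1C=CC(=O)[CH:4]=[C:6]1F`, a six-membered ring with two carbonyl groups, fluorine on C6 and a hydrogen on C4. We read the pairing off the product `O=C1C=CC(=O)[C@H:4]2[CH2:2][CH:9]=[CH:1][C@H:8](Br)[C@@:6]12F`: the bromine-bearing C8 is joined to the fluorine-bearing C6, and the methylene C2 is joined to C4. The two halogen-bearing carbons are therefore neighbours in the product, and a new six-membered carbocycle is fused to the old one.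

At the saddle point the reacting atoms form a ring of six atoms, and the approach we have located is the exo one. The saddle point and the minima on both sides were optimised at B3LYP-D3(BJ)/def2-SVP; every other level we look at is a single point on those structures.

What do we want to know? How high is the barrier at the level of the geometries? What does each of the other levels give for it, and for the reaction energy? Before any energy goes on the board we fix the convention: barriers are counted from the separated molecules; unless something else is named they are given in electronic energy, in the gas phase, at B3LYP-D3(BJ)/def2-SVP.

For the geometries' own level we write down a barrier in electronic energy above the separated molecules at B3LYP-D3(BJ)/def2-SVP in the gas phase that comes to 11.7 kcal/mol. Beside it goes a -42.8 kcal/mol reaction energy in electronic energy between the separate, relaxed molecules of the two sides at B3LYP-D3(BJ)/def2-SVP in the gas phase.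

We keep the basis set and change the functional. The next line on the board is a barrier in electronic energy above the separated molecules at PBE0-D3(BJ)/def2-SVP//B3LYP-D3(BJ)/def2-SVP in the gas phase that comes to 9.8 kcal/mol. As for the shift, set against B3LYP-D3(BJ)/def2-SVP, PBE0-D3(BJ)/def2-SVP//B3LYP-D3(BJ)/def2-SVP lowers the barrier, counted from the separated molecules, by 1.9 kcal/mol, both in electronic energy in the gas phase. The reaction energy entry here is a -51.7 kcal/mol reaction energy in electronic energy between the separate, relaxed molecules of the two sides at PBE0-D3(BJ)/def2-SVP//B3LYP-D3(BJ)/def2-SVP in the gas phase.

Next in the row, the single points yield a barrier in electronic energy above the separated molecules at ωB97X-D/def2-SVP//B3LYP-D3(BJ)/def2-SVP in the gas phase that comes to 16.6 kcal/mol. Here set against B3LYP-D3(BJ)/def2-SVP, ωB97X-D/def2-SVP//B3LYP-D3(BJ)/def2-SVP raises the barrier, counted from the separated molecules, by 4.9 kcal/mol, both in electronic energy in the gas phase. With it comes a -49.7 kcal/mol reaction energy in electronic energy between the separate, relaxed molecules of the two sides at ωB97X-D/def2-SVP//B3LYP-D3(BJ)/def2-SVP in the gas phase.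

The remaining level also changes the basis set, and for it we obtain a barrier in electronic energy above the separated molecules at ωB97M-V/def2-TZVP//B3LYP-D3(BJ)/def2-SVP in the gas phase that comes to 18.7 kcal/mol. Its reaction energy entry is a -44.8 kcal/mol reaction energy in electronic energy between the separate, relaxed molecules of the two sides at ωB97M-V/def2-TZVP//B3LYP-D3(BJ)/def2-SVP in the gas phase. For the shift, set against B3LYP-D3(BJ)/def2-SVP, ωB97M-V/def2-TZVP//B3LYP-D3(BJ)/def2-SVP raises the barrier, counted from the separated molecules, by 7.0 kcal/mol, both in electronic energy in the gas phase.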